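`C[C:4](Br)=[CH2:2].FC(F)(F)[C:1](=[O:8])[O:10][OH:9]`

Start with the double bond. One of its carbons, C4, carries a bromine and a methyl group; the other, C2, is a plain methylene end with nothing on it but two hydrogens. The reagent is a peroxy acid: a trifluoromethyl group is attached to the carbonyl carbon C1, and C1 also holds the carbonyl oxygen O8 and a second oxygen, O10. O10 is bonded to O9, and O9 carries the hydrogen H9.

The reaction as drawn is `C[C:4](Br)=[CH2:2].FC(F)(F)[C:1](=[O:8])[O:10][OH:9]>>C[C@@:4]1(Br)[CH2:2][O:9]1.FC(F)(F)[C:1]([OH:8])=[O:10]`.

Now read the two sides against each other, atom by atom. On the right, O9 stands in a three-membered ring with C2 and C4, so the alkene has become an epoxide, and the bromine and the methyl group both remain on C4. That ring needs two new bonds to one oxygen: C2-O9 forms, C4-O9 forms, and C2-C4 drops to a single bond. O9 has parted from the rest of the reagent, so two bonds at that atom go: O9-H9 breaks and O9-O10 breaks. The hydrogen stays with the acid part, though it now stands on the other oxygen: H9-O8 forms. That leaves the acid part to sort out its carbonyl, and it does so by swapping roles between its two oxygens: C1-O8 drops to a single bond and O10-C1 rises to a double bond. What remains of the reagent is trifluoroacetic acid, with O10 as its carbonyl oxygen and O8 as its hydroxyl oxygen. The trifluoromethyl group on C1 and the bromine and methyl group on C4 take no part in the bond changes. All of this is drawn as a single step, from the two partners straight to the two products. What does the calculation charge for that step?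

No structure was relaxed in a solvent: each number there rests on single points at the gas-phase geometries and is set against the gas phase; energies are electronic, at B3LYP-D3(BJ)/def2-SVP, the barrier counted from the complex of the two partners; 0.5 kcal/mol or less counts as about the same. The step has a barrier of 17.0 kcal/mol in the gas phase. In acetonitrile the conductor-like model lowers the barrier by 4.4 kcal/mol and SMD lowers it by 4.4 kcal/mol. In toluene the conductor-like model lowers the barrier by 2.3 kcal/mol and SMD lowers it by 2.4 kcal/mol. Acetonitrile leaves the barrier 2.1 kcal/mol below where toluene leaves it, both in the conductor-like model. The charges are IAO charges.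

As drawn, the named atoms are C2 and C4 of the alkene and C1, O8, O9, O10 and H9 of the peroxy acid: C2-O9, C4-O9 and H9-O8 form, O9-H9 and O9-O10 break, C2-C4 drops to a single bond, C1-O8 drops to a single bond, and O10-C1 rises to a double bond. Signs aside, the named atoms bear 0.20 e more charge at the transition state than at the reactant end of the path. Take 100 steps computed alike whose named atoms bear over 0.10 e more charge, signs aside, at the transition state: acetonitrile in the conductor-like model lowers the barrier in 62 of them, leaves it about the same in 21 and raises it in 17; this step is among the 62 with the lower barrier; in SMD acetonitrile lowers this step's barrier.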